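Start with what sits on the reacting atoms. In `c1ccc([C:8]#[N+:4][CH2-:9])cc1` a phenyl ring stands on C8, N4 comes next, and C9 is a methylene end with a formal negative charge. In `C/[CH:6]=[CH:2]\CC#N` the double bond C6-C2 is cis, with a methyl group on C6 and a cyanomethyl group on C2. The cyano group stands one carbon away from C2.

Each end of one molecule can bond to either end of the other, so the reaction has a fork at the very start. Both ways close a five-membered ring. Path 1 is `c1ccc([C:8]#[N+:4][CH2-:9])cc1.C/[CH:6]=[CH:2]\CC#N>>C[C@H:6]1[C:8](c2ccccc2)=[N:4][CH2:9][C@H:2]1CC#N`: C8-C6 forms and C9-C2 forms, and the phenyl carbon ends up bonded to the methyl carbon. Path 2 is `c1ccc([C:8]#[N+:4][CH2-:9])cc1.C/[CH:6]=[CH:2]\CC#N>>C[C@@H:6]1[CH2:9][N:4]=[C:8](c2ccccc2)[C@@H:2]1CC#N`: C8-C2 forms and C9-C6 forms, and the phenyl carbon ends up bonded to the carbon with the cyanomethyl group. On either path C6-C2 drops to a single bond, and C8-N4 drops from a triple to a double bond.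

From the structures alone the forecaster took C9 to be the nucleophilic end, with C8 the more electrophilic one, which is probably mistaken, as a nitrile ylide of this kind is usually more nucleophilic at C8. The forecaster reasoned that the cyano group should drain a little electron density from C2 and make it the better target for the supposed nucleophile C9, but this is probably mistaken too, as that pull tends to leave the far carbon, C6, the poorer one. It reasoned that the methyl group should make C6 a little richer and a better match for C8, but that polarity is probably backwards as well, since a methyl group tends to enrich the far carbon, here C2. The forecaster argued that pairing the small methylene end with the larger cyanomethyl end should spread the groups more evenly. The forecaster expected that path 1 would have the lower barrier.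

Unless the sentence names something else, read every energy as electronic energy at ωB97M-V/def2-TZVP on geometries from B3LYP-D3(BJ)/def2-SVP in the gas phase and every barrier as measured from the separated molecules. On the height of the two barriers, the blind forecast that path 1 would have the lower barrier does not hold: the barrier in electronic energy above the separated molecules at ωB97M-V/def2-TZVP//B3LYP-D3(BJ)/def2-SVP in the gas phase on path 1, 5.4 kcal/mol, and that on path 2, 5.4 kcal/mol, are about the same.

Next, how far have the bonds got at the top of each path? The bond orders are of Wiberg's kind, in the IAO basis, at B3LYP-D3(BJ)/def2-SVP. On path 1, C8-C6 has made 27% of its change in bond order at the transition state of path 1, and C9-C2 has made 24% of its change in bond order. C8-C6 and C9-C2 are about equally far along at the transition state of path 1. Turning to path 2, C8-C2 has made 23% of its change in bond order at the transition state of path 2, and C9-C6 has made 26% of its change in bond order. C9-C6 and C8-C2 are about equally far along at the transition state of path 2. As for where the saddle point sits on each path, the transition state is early in both paths. Set side by side, the two paths are about the same in the mean share of their change in bond order that the two forming bonds have made and the synchronicity, all at the transition state.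

Back to the barriers: the barrier in electronic energy above the separated molecules at ωB97M-V/def2-TZVP//B3LYP-D3(BJ)/def2-SVP in the gas phase of path 2 and that of path 1 lie 0.0 kcal/mol apart, which counts as about the same. Path 2 and path 1 lie too close to name a winner.

The ring products come next. Path 1 leads to `C[C@H]1C(c2ccccc2)=NC[C@H]1CC#N` and path 2 leads to `C[C@@H]1CN=C(c2ccccc2)[C@@H]1CC#N`, two different rings with the methyl and cyanomethyl carbons in swapped places relative to the phenyl carbon. On the energy of the whole change, the reaction energy in electronic energy between the separate, relaxed molecules of the two sides at ωB97M-V/def2-TZVP//B3LYP-D3(BJ)/def2-SVP in the gas phase on path 1, -78.9 kcal/mol, and that on path 2, -77.9 kcal/mol, are about the same. One last check on the barriers: the barrier in electronic energy above the separated molecules at B3LYP-D3(BJ)/def2-SVP in the gas phase on path 1, 1.9 kcal/mol, and that on path 2, 1.6 kcal/mol, are about the same.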